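Student: How high is the barrier when these two molecules close to the pyrazole, and what does the transition state look like?

Tutor: Let us start where a forecaster started who had only the drawn structures to go on. The forecaster thought at once of a ring closure in a single step, in which both new bonds would be partly made at the transition state, though unequally.

Before I retell the rest, we need names. In what follows, partner A is `[CH:9]#[N+:3][NH-:6]`, which bears N3, N6 and C9, and partner B is `CC[C:2]#[C:7]C(=O)OC`, which bears C2 and C7. The whole change, with labels, is `[CH:9]#[N+:3][NH-:6].CC[C:2]#[C:7]C(=O)OC>>CC[c:2]1[nH:6][n:3][cH:9][c:7]1C(=O)OC`. Reading the drawing, C9-C7 forms and N6-C2 forms, so a five-membered ring closes. C7 is the alkyne carbon that carries the ester group, and C2 is the one that carries the ethyl group. In partner A, C9 bears a hydrogen, N3 has the formal positive charge, and N6 has the formal negative charge along with its own hydrogen. The product is `CC[c:2]1[nH:6][n:3][cH:9][c:7]1C(=O)OC`, in which N6 keeps its hydrogen.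

Now the reasoning. The forecaster argued that the ester group would pull electron density out of the triple bond, so that partner B should act as the electrophile and partner A as the nucleophile. It reasoned that the carbon end of partner A should be the softer and more strongly bonding end, so the bond from C9 was expected to be the shorter of the two at the transition state. The forecaster judged that C7 would be the less electrophilic of the two alkyne carbons, so the difference between the two lengths should stay moderate. On the position of the transition state, the forecaster reasoned that a great deal of energy should be released on going from a high-energy partner A and a triple bond to the ring of the product. The transition state was therefore expected to come early, with the two partners still apart. For the barrier, the forecaster thought that partner A should be a reactive species and that the ester group should bring the frontier orbitals closer. It reasoned on the other side that an alkyne would be a more reluctant partner than an alkene, and that this pairing of the ends should be the electronically less favourable one. From that balance the forecaster arrived at its number for the climb out of the complex.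

Then the calculation. Take the geometry of the saddle point, bond by bond. The optimised structure has a C9-C7 distance of 2.31 Å at the transition state. On this carbon-carbon contact, the forecast of 2.20 Å for C9-C7 is 0.11 Å shorter than the calculated value and counts as a hit. The second contact, from nitrogen to carbon, comes out as an N6-C2 distance of 2.50 Å. The forecast of 2.40 Å for N6-C2 is 0.10 Å shorter than the calculated value and counts as a hit.

Lengths alone do not tell how much bonding is there, and for that one convention is needed: by bond order is meant the Wiberg bond order in the IAO basis, by charge the IAO charge, at B3LYP-D3(BJ)/def2-SVP. With it, the computed saddle point has a C9-C7 bond order of 0.20 at the transition state and an N6-C2 bond order of 0.17. Set against the whole change of each bond, on average the two forming bonds stand at 15% of their change in bond order. As to where on the path the saddle point lies, the blind forecast that the transition state would be early holds: the transition state is early.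

You also asked about the orbitals behind the pairing, I suspect, and the frontier levels can be stated: the gap from the HOMO of partner B to the LUMO of partner A at B3LYP-D3(BJ)/def2-SVP, 6.7 eV, is larger than the gap from the HOMO of partner A to the LUMO of partner B at B3LYP-D3(BJ)/def2-SVP, 5.5 eV. In terms of charge, partner A has given up 0.07 e of charge at the transition state.

What remains is your opening question, the energy. A word on bookkeeping: energies are given in electronic energy with zero-point energy at ωB97M-V/def2-TZVP//B3LYP-D3(BJ)/def2-SVP in the gas phase, unless something else is named, and a barrier is counted from the complex of the two partners. From one end of the path to the other, the calculation finds a reaction energy of -104.4 kcal/mol in electronic energy with zero-point energy between the minima at the two ends of the path at ωB97M-V/def2-TZVP//B3LYP-D3(BJ)/def2-SVP in the gas phase. The climb to the saddle point is a barrier of 13.0 kcal/mol in electronic energy with zero-point energy above the complex of the two partners at ωB97M-V/def2-TZVP//B3LYP-D3(BJ)/def2-SVP in the gas phase. For that height, the blind forecast of 14.0 kcal/mol for the barrier in electronic energy with zero-point energy above the complex of the two partners at ωB97M-V/def2-TZVP//B3LYP-D3(BJ)/def2-SVP in the gas phase lies 1.0 kcal/mol over the calculated value and counts as a hit.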